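The ring of atoms in which the bonds change is a ring of four at the saddle point, and those atoms carry their labels in the reaction as drawn: `C=[CH:8][CH:2]=O.C/[CH:4]=[CH:3]\N>>C=[CH:8][C@@H:3](N)[C@@H:4](C)[CH:2]=O`. This step is classed by the bonds that change in it: two carbon-carbon bonds form, a carbon-carbon bond breaks and a carbon-carbon double bond becomes a single bond; the other members are steps that start from two molecules, taken from a public data set and computed anew, that share this pattern. The class takes in which changing bonds share an atom and leaves out all else in a structure; in size the members go up to 10 non-hydrogen atoms. The four reacting atoms are C2 and C8 of one molecule and C3 and C4 of the other. Acrolein, `C=[CH:8][CH:2]=O`, is a chain of three carbons with an oxygen at one end: a methylene end is doubly bonded to C8, C8 is singly bonded to C2, and C2 is the aldehyde carbon. The enamine `C/[CH:4]=[CH:3]\N` has a carbon-carbon double bond between C3 and C4. C3 carries the amino group and one hydrogen, C4 carries a methyl group and one hydrogen, and the amino and methyl groups stand cis across the double bond as drawn. C2-C8, the single bond between the two inner carbons of acrolein, breaks. C3-C8 forms, C4-C2 forms, and C3-C4 drops to a single bond. In the product, C3 bears the amino group, a hydrogen and the vinyl group attached through C8, while C4 bears the methyl group, a hydrogen and the aldehyde group attached through C2. Both C3 and C4 are drawn as stereocentres. In this class two molecules meet at the saddle point; its barriers here are measured from the separated molecules, at B3LYP-D3(BJ)/def2-SVP, on that level's own geometries and harmonic frequencies, each gas ideal at 1 atm, 298.15 K. From electronic to Gibbs free energy a barrier adds three changes: zero-point energy, thermal enthalpy, and entropy times minus the temperature. This step's barrier: 44.8 kcal/mol in electronic energy, 59.4 kcal/mol in free energy; the correction is +14.6 kcal/mol. At the saddle point the two partners travel and tumble as one body; the free motion that is lost shows in the entropy term, +14.5 kcal/mol by itself. In the 186 steps counted for this class the median correction is +13.8 kcal/mol, four in five from +12.2 kcal/mol to +15.2 kcal/mol; this step's correction lies inside that range. An estimate for a further step of the class: its electronic barrier and 13.8 kcal/mol on top, give or take 1.6 kcal/mol; at least four counted steps in five bear that out. This step's own sum, 58.6 kcal/mol, misses the computed 59.4 kcal/mol by 0.8 kcal/mol: inside the margin.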